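One bond has to break in `C[C@:5]1(Cl)[CH:7]=[CH:3][C:2]1=O>>C/[C:5](Cl)=[CH:7]\[CH:3]=[C:2]=O`, and that is C2-C5; no bond forms. Around it the drawn bonds rearrange. C3-C7 drops to a single bond. C2-C3 rises to a double bond. C7-C5 rises to a double bond. C5 carries the methyl group and the chlorine on both sides of the arrow, and C2 keeps its oxygen. The ring atoms C2, C3, C7 and C5 end up as an open chain. As drawn, from left to right, this step is an electrocyclic ring opening of a cyclobutenone to a vinylketene.

Let us put our questions on the board. How high is the saddle point between these two structures? When one of us says "the barrier", which number is meant? From which point do we start counting, what happens to the number when we change the method on the same structures, and what happens when we put a continuum around the molecule?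

We need a convention before quoting anything: unless something else is named, an energy here is an electronic energy at ωB97M-V/def2-TZVP on geometries from B3LYP-D3(BJ)/def2-SVP in the gas phase and a barrier is counted from the reactant at its lowest located minimum. On that convention, the calculation gives a barrier of 28.8 kcal/mol at ωB97M-V/def2-TZVP//B3LYP-D3(BJ)/def2-SVP in the gas phase, in electronic energy, above the reactant at its lowest located minimum.

Now the starting point. The reactant is one molecule. The path has a reactant end with a minimum of its own, and that is a starting point too. We note beside the first number a barrier of 28.8 kcal/mol at ωB97M-V/def2-TZVP//B3LYP-D3(BJ)/def2-SVP in the gas phase, in electronic energy, above the minimum at the reactant end of the path.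

Next, the method. We hold the structures fixed and let the energy evaluation vary. One set of structures, the saddle point and the minima on both sides as optimised at B3LYP-D3(BJ)/def2-SVP, gives a barrier in electronic energy above the reactant at its lowest located minimum in the gas phase of 25.4 kcal/mol at B3LYP-D3(BJ)/def2-SVP, 25.5 kcal/mol at B3LYP-D3(BJ)/6-31G(d), 29.0 kcal/mol at M06-2X/6-31G(d), 30.4 kcal/mol at ωB97X-D/def2-SVP and 28.8 kcal/mol at ωB97M-V/def2-TZVP. Now we set each entry against the level that produced the geometries, beginning with the entry that shares its functional. Set against B3LYP-D3(BJ)/def2-SVP, B3LYP-D3(BJ)/6-31G(d)//B3LYP-D3(BJ)/def2-SVP moves the barrier, counted from the reactant at its lowest located minimum, by 0.1 kcal/mol: the two values count as about the same; both barriers are in electronic energy in the gas phase. The next entry on the board has a different functional. Set against B3LYP-D3(BJ)/def2-SVP, M06-2X/6-31G(d)//B3LYP-D3(BJ)/def2-SVP raises the barrier, counted from the reactant at its lowest located minimum, by 3.6 kcal/mol; both barriers are in electronic energy in the gas phase. One more entry has its own shift to write down. Set against B3LYP-D3(BJ)/def2-SVP, ωB97X-D/def2-SVP//B3LYP-D3(BJ)/def2-SVP raises the barrier, counted from the reactant at its lowest located minimum, by 5.0 kcal/mol; both barriers are in electronic energy in the gas phase.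

The medium comes last. We wrap the molecule in a continuum and take one solvent at a time. Going from the gas phase to a conductor-like polarizable continuum model of toluene at B3LYP-D3(BJ)/def2-SVP, in electronic energy, moves the barrier, counted from the reactant at its lowest located minimum, by 1.0 kcal/mol: the two values count as about the same, and going from the gas phase to the SMD (solvation model based on density) continuum model of toluene at B3LYP-D3(BJ)/def2-SVP, in electronic energy, raises the barrier, counted from the reactant at its lowest located minimum, by 1.3 kcal/mol. The other solvent on the board gets the same two models. Going from the gas phase to a conductor-like polarizable continuum model of acetonitrile at B3LYP-D3(BJ)/def2-SVP, in electronic energy, raises the barrier, counted from the reactant at its lowest located minimum, by 1.8 kcal/mol, and going from the gas phase to the SMD (solvation model based on density) continuum model of acetonitrile at B3LYP-D3(BJ)/def2-SVP, in electronic energy, raises the barrier, counted from the reactant at its lowest located minimum, by 2.1 kcal/mol.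

Where does the step lead once `C/C(Cl)=C\C=C=O` is reached? The step carries a -4.9 kcal/mol reaction energy at B3LYP-D3(BJ)/def2-SVP in the gas phase, in electronic energy, between the minima at the two ends of the path. We end on a -1.8 kcal/mol reaction energy at ωB97M-V/def2-TZVP//B3LYP-D3(BJ)/def2-SVP in the gas phase, in electronic energy, between the minima at the two ends of the path.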